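The bonds to be made and broken are named by the atom labels of the reaction as drawn: `COC(=O)[C:8](C#N)=[N+:3]=[N-:7].C[C:9]#[C:6]C=O>>COC(=O)[C@:8]1(C#N)[N:3]=[N:7][C:6](C=O)=[C:9]1C`. The step drawn here, read from left to right, is a 1,3-dipolar cycloaddition of a diazo compound to an alkyne.

On the left-hand side stand two molecules. In the diazo compound, C8 carries a methyl ester group and a cyano group and is double-bonded to N3, which is double-bonded in turn to the terminal N7; N3 bears a formal positive charge and N7 a formal negative one. In the alkyne, C9 and C6 are joined by a triple bond, with a methyl group on C9 and a formyl group on C6. On the right-hand side stands one neutral molecule with a ring of five atoms, in the sequence C8, N3, N7, C6, C9. C8-C9 forms between the diazo carbon and the methyl-bearing alkyne carbon, and N7-C6 forms between the terminal nitrogen and the formyl-bearing alkyne carbon. C8-N3 drops to a single bond, and C9-C6 is drawn as a double bond in the ring. No drawn connection between two atoms is gone entirely. C8 has four different neighbours in the product, the ester carbon, the cyano carbon, N3 and C9, and it is drawn with one configuration there. N3 and N7 carry no formal charge in the product.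

Only the level of the energy changes: the geometries are those of B3LYP-D3(BJ)/def2-SVP; each reaction energy is taken between the separate, relaxed molecules of the two sides; electronic energies in the gas phase are used throughout. For this step the calculation gives a reaction energy of -41.9 kcal/mol at B3LYP-D3(BJ)/def2-SVP and of -35.6 kcal/mol at B3LYP-D3(BJ)/def2-TZVP, a shift of +6.3 kcal/mol. Among the 479 steps counted for this class, the shift has a median of +5.4 kcal/mol, eight of ten from +4.5 kcal/mol to +7.5 kcal/mol; among those counted, this step lies inside that span. Given a further step of the class, the reaction energy at B3LYP-D3(BJ)/def2-TZVP is estimated as the one at B3LYP-D3(BJ)/def2-SVP plus 5.4 kcal/mol, usually to within 2.1 kcal/mol, as far as that span reaches from the median; the margin tells how well the one level can stand in for the other in this class, not how accurate either is. For this step the rule yields -41.9 kcal/mol plus 5.4 kcal/mol, that is -36.5 kcal/mol; the calculation at B3LYP-D3(BJ)/def2-TZVP has -35.6 kcal/mol, 0.9 kcal/mol away, inside the margin.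

How often such an estimate holds was counted on some computed cases of the class; for further cases it may hold less often.

This step's reaction energy is better taken from ωB97M-V/def2-TZVP, which on the same geometries gives -44.0 kcal/mol.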